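`C[C:3]1(C)[C:5](=O)[CH:8]=[C:7]1c1ccoc1`

Two methyl groups sit on C3, a carbonyl on C5 and a furan ring on C7 of `C[C:3]1(C)[C:5](=O)[CH:8]=[C:7]1c1ccoc1`, and C8 carries one hydrogen. The ring in this reactant has four atoms, and it holds a ketone and one carbon-carbon double bond. The step as drawn is `C[C:3]1(C)[C:5](=O)[CH:8]=[C:7]1c1ccoc1>>C[C:3](C)=[C:7](c1ccoc1)[CH:8]=[C:5]=O`. The step drawn here, read from left to right, is an electrocyclic ring opening of a cyclobutenone to a vinylketene. C5-C3 breaks. C5-C8 rises to a double bond, C7-C3 rises to a double bond, and C8-C7 drops to a single bond. The oxygen stays on C5, the methyl groups stay on C3 and the furan ring stays on C7, so reactant and product are isomers.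

Anyone planning around this step wants one number, the barrier. How high is it? Does that number stay put when the energy is quoted in another way? And from which point is it counted?

The ground rules come first: the setting, unless another is named: electronic energy, ωB97M-V/def2-TZVP//B3LYP-D3(BJ)/def2-SVP, the gas phase, with a barrier measured from the reactant at its lowest located minimum. On that footing the calculation finds a 31.9 kcal/mol barrier in electronic energy above the reactant at its lowest located minimum at ωB97M-V/def2-TZVP//B3LYP-D3(BJ)/def2-SVP in the gas phase.

Now for the other kinds of energy, one at a time. Next in line comes a 30.1 kcal/mol barrier in electronic energy with zero-point energy above the reactant at its lowest located minimum at ωB97M-V/def2-TZVP//B3LYP-D3(BJ)/def2-SVP in the gas phase. After it stands a 30.1 kcal/mol barrier in enthalpy above the reactant at its lowest located minimum at ωB97M-V/def2-TZVP//B3LYP-D3(BJ)/def2-SVP in the gas phase.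

The free energy of activation is the gap in free energy between the reactant and the saddle point, the quantity that goes into a rate. The harmonic treatment gives the step a 30.2 kcal/mol barrier in free energy (harmonic, 1 atm) above the reactant at its lowest located minimum at ωB97M-V/def2-TZVP//B3LYP-D3(BJ)/def2-SVP in the gas phase. Changing the standard state gives a 30.2 kcal/mol barrier in free energy (harmonic, 1 M) above the reactant at its lowest located minimum at ωB97M-V/def2-TZVP//B3LYP-D3(BJ)/def2-SVP in the gas phase. Handling the low modes the other way gives a 30.1 kcal/mol barrier in free energy (low modes after Grimme, 1 atm) above the reactant at its lowest located minimum at ωB97M-V/def2-TZVP//B3LYP-D3(BJ)/def2-SVP in the gas phase. The change of standard state then gives a 30.1 kcal/mol barrier in free energy (low modes after Grimme, 1 M) above the reactant at its lowest located minimum at ωB97M-V/def2-TZVP//B3LYP-D3(BJ)/def2-SVP in the gas phase. Going from electronic energy to free energy (low modes after Grimme, 1 M) at B3LYP-D3(BJ)/def2-SVP in the gas phase lowers the barrier, counted from the reactant at its lowest located minimum, by 1.8 kcal/mol.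

Where does the count begin? A second starting point exists, the minimum at the reactant end of the path. From that point the path shows a 30.8 kcal/mol barrier in electronic energy above the minimum at the reactant end of the path at ωB97M-V/def2-TZVP//B3LYP-D3(BJ)/def2-SVP in the gas phase.

Where does the step lead? The path ends with a reaction energy that comes to 2.6 kcal/mol in electronic energy between the minima at the two ends of the path at B3LYP-D3(BJ)/def2-SVP in the gas phase. The calculation also has a reaction energy that comes to 3.6 kcal/mol in electronic energy between the minima at the two ends of the path at ωB97M-V/def2-TZVP//B3LYP-D3(BJ)/def2-SVP in the gas phase.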